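All four paths start from the same two molecules: the three-atom partner `[CH:5]#[N+:8][O-:2]` and the six-membered ring `CC(=O)C1=CC(=O)C=CC1=O`, which carries an acetyl group and two ring carbonyl groups. All four also share one plan. The carbon end of the small partner, C5, and its oxygen end, O2, each bind to one carbon of a ring double bond, while N8 stays between them. On every path the reacting atoms form a ring of five atoms at the transition state.

The paths part over two matters: which ring double bond reacts, and which of its carbons takes which end of the partner. The ring offers two such bonds. Labelled for the acetyl-bearing double bond, the ring reads `CC(=O)[C:3]1=[CH:6]C(=O)C=CC1=O`: C3 carries the acetyl group and C6 a hydrogen. Labelled for the other double bond, it reads `CC(=O)C1=CC(=O)[CH:10]=[CH:7]C1=O`, where C10 and C7 each carry a hydrogen.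

Path 3 forms C5-C10 and O2-C7 and ends in `CC(=O)C1=CC(=O)[C@H:10]2[CH:5]=[N:8][O:2][C@H:7]2C1=O`. Path 2 forms C5-C6 and O2-C3 and ends in `CC(=O)[C@:3]12[O:2][N:8]=[CH:5][C@H:6]1C(=O)C=CC2=O`. Path 1 forms C5-C3 and O2-C6 and ends in `CC(=O)[C@:3]12[CH:5]=[N:8][O:2][C@H:6]1C(=O)C=CC2=O`. Path 4 forms C5-C7 and O2-C10 and ends in `CC(=O)C1=CC(=O)[C@H:10]2[O:2][N:8]=[CH:5][C@H:7]2C1=O`. On paths 3 and 4, C10-C7 drops to a single bond; on paths 1 and 2, C3-C6 does; and on every path, C5-N8 drops from a triple to a double bond.

Several questions stand open. How far have the new bonds come at each transition state? Which pairing comes with the smallest barrier, and by what gap? How evenly do the two new bonds of a pair advance?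

For the progress of the bonds, bond orders are Wiberg bond orders in the IAO basis, at B3LYP-D3(BJ)/def2-SVP. Taking the paths in turn, the optimised structure for the unsubstituted double bond has C5-C10 at 2.13 Å and O2-C7 at 2.34 Å at the transition state of path 3, and on average the two forming bonds stand at 29% of their change in bond order. Next comes the acetyl-bearing double bond, with C5-C6 at 2.09 Å and O2-C3 at 2.42 Å at the transition state of path 2, and on average the two forming bonds stand at 27% of their change in bond order. Its reversed pairing has C5-C3 at 2.18 Å and O2-C6 at 2.20 Å at the transition state of path 1, and on average the two forming bonds stand at 30% of their change in bond order. Back on C10-C7, the reversed pairing has C5-C7 at 2.13 Å and O2-C10 at 2.34 Å at the transition state of path 4, and on average the two forming bonds stand at 29% of their change in bond order.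

How high is each barrier? For the energies that now enter, the setting, unless another is named: electronic energy, ωB97M-V/def2-TZVP//B3LYP-D3(BJ)/def2-SVP, the gas phase, with a barrier measured from the separated molecules. In rising order of the barrier in electronic energy above the separated molecules at ωB97M-V/def2-TZVP//B3LYP-D3(BJ)/def2-SVP in the gas phase: path 2, 6.9 kcal/mol; path 3, 10.2 kcal/mol, and path 1, 10.3 kcal/mol, and path 4, 11.1 kcal/mol, about the same. The four barriers span a range of 4.2 kcal/mol between the lowest and the highest value of the barrier in electronic energy above the separated molecules at ωB97M-V/def2-TZVP//B3LYP-D3(BJ)/def2-SVP in the gas phase in the series.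

The verdict of the calculation comes from these values: path 2 is favoured over path 3, of the paths computed, and the barrier in electronic energy above the separated molecules at ωB97M-V/def2-TZVP//B3LYP-D3(BJ)/def2-SVP in the gas phase of path 2 lies 3.3 kcal/mol below that of path 3. For the two remaining paths, the barrier in electronic energy above the separated molecules at ωB97M-V/def2-TZVP//B3LYP-D3(BJ)/def2-SVP in the gas phase of path 1 lies 3.4 kcal/mol above that of path 2. In the same way, the barrier in electronic energy above the separated molecules at ωB97M-V/def2-TZVP//B3LYP-D3(BJ)/def2-SVP in the gas phase of path 2 lies 4.2 kcal/mol below that of path 4.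

What distinguishes the transition states themselves? One question concerns the evenness of the two forming bonds. In rising order of the synchronicity at the transition state: path 2, 0.68; path 3, 0.82, and path 4, 0.82, about the same; path 1, 0.97. Which of the two new bonds has come further on path 2? C5-C6 is further along than O2-C3 at the transition state of path 2. Where do the saddle points stand along their paths? The transition state is early in all four paths.

And what of the finished products? In rising order of the reaction energy in electronic energy between the separate, relaxed molecules of the two sides at ωB97M-V/def2-TZVP//B3LYP-D3(BJ)/def2-SVP in the gas phase: path 2, -44.1 kcal/mol; path 3, -41.6 kcal/mol, and path 1, -40.9 kcal/mol, and path 4, -40.7 kcal/mol, about the same.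

A second set of barriers comes from the method of the geometries themselves. Here a barrier of 6.1 kcal/mol in electronic energy above the separated molecules at B3LYP-D3(BJ)/def2-SVP in the gas phase on path 3 stands beside a barrier of 2.2 kcal/mol in electronic energy above the separated molecules at B3LYP-D3(BJ)/def2-SVP in the gas phase on path 2. Likewise, a barrier of 6.4 kcal/mol in electronic energy above the separated molecules at B3LYP-D3(BJ)/def2-SVP in the gas phase on path 1 stands beside a barrier of 6.7 kcal/mol in electronic energy above the separated molecules at B3LYP-D3(BJ)/def2-SVP in the gas phase on path 4.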